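`C/[CH:9]=[CH:1]/[CH:7]=[CH:4]/C#N.N#C[C:2]#[CH:3]`

The bonds to be made and broken between C9, C1, C7, C4, C3 and C2 are read from the reaction as drawn: `C/[CH:9]=[CH:1]/[CH:7]=[CH:4]/C#N.N#C[C:2]#[CH:3]>>C[C@H:9]1[CH:1]=[CH:7][C@@H:4](C#N)[CH:3]=[C:2]1C#N`. The step drawn here, read from left to right, is a Diels-Alder reaction with an alkyne as the dienophile. The left side holds two molecules. One is an open-chain diene, with a methyl group on C9, a cyano group on C4, and double bonds C9-C1 and C7-C4 joined through the single bond C1-C7; both double bonds are drawn trans. The other is cyanoacetylene, whose triple bond C2-C3 carries a cyano group on C2 and a hydrogen on C3. The right side holds one molecule, a six-membered ring running through C9, C1, C7, C4, C3 and C2. C9-C2 forms and C4-C3 forms, and these two new bonds close the ring. No connection between two atoms is gone; the remaining changes are changes of drawn bond order. C9-C1 drops to a single bond, and C7-C4 drops to a single bond. C1-C7 rises to a double bond. C2-C3 is drawn triple on the left and double on the right. C9 and C4, each bearing one hydrogen in the ring, are drawn as stereocentres. Each reaction energy is taken between the separate, relaxed molecules of the two sides; the two levels differ in how the energy is computed, not in the structures: the geometries are those of B3LYP-D3(BJ)/def2-SVP; the energies are electronic, in the gas phase. This step's reaction energy is -56.6 kcal/mol at B3LYP-D3(BJ)/def2-SVP and -50.7 kcal/mol at B3LYP-D3(BJ)/def2-TZVP: a shift of +5.9 kcal/mol. Among the 121 steps counted for this class, the median shift is +5.7 kcal/mol, with eight of ten between +4.9 kcal/mol and +8.3 kcal/mol; among those counted, this step lies inside that span. On a further step of the class, the estimate of the reaction energy at B3LYP-D3(BJ)/def2-TZVP is the value at B3LYP-D3(BJ)/def2-SVP plus 5.7 kcal/mol, with a margin of 2.6 kcal/mol, that span's farthest reach from its median; it is the shift's spread that the margin measures: how near either level comes to the true value is another matter. On this step: -56.6 kcal/mol plus 5.7 kcal/mol gives -50.9 kcal/mol; the value computed at B3LYP-D3(BJ)/def2-TZVP is -50.7 kcal/mol, a gap of 0.2 kcal/mol, inside the margin.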